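Take the drawing first, and look at what sits on and next to the atoms that react: `O=C1CC[N+:5](=[CH2:4])[N-:7]1.C1CC1[CH:2]=[CH2:8]>>O=C1CC[N:5]2[CH2:4][C@H:2](C3CC3)[CH2:8][N:7]12`.

The step drawn here, read from left to right, is a 1,3-dipolar cycloaddition of an azomethine imine to an alkene.

What do you find on the left? The azomethine imine is a five-membered ring with N5 and N7 side by side. N5 carries the formal positive charge and a double bond out of the ring to C4, a methylene carbon. N7 carries the formal negative charge and stands next to the ring's carbonyl group. And the partner? The alkene has two different ends: C2 bears the cyclopropyl group and one hydrogen, and C8 is a plain methylene end.

What do you find on the right? You see one neutral bicyclic molecule. Which bonds are new? Two bonds form, C4-C2 and N7-C8. Which bonds are gone? The drawing shows no pair of atoms coming apart. C4-N5 drops to a single bond, and C2-C8 drops to a single bond. The formal charges on N5 and N7 are gone as well. A second five-membered ring has appeared, made up of N5, C4, C2, C8 and N7, and it shares both nitrogens with the first ring. What has become of C2? In the product as drawn, it is a stereocentre.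

In this class two molecules become one; the two reaction energies told here are taken between the separate, relaxed molecules of the two sides, as the product side's energy less the reactant side's; geometries, harmonic frequencies and energies are all computed at B3LYP-D3(BJ)/def2-SVP in the gas phase; free energies are for ideal gases at 298.15 K, each species at 1 atm. This step's reaction energy: -41.8 kcal/mol in electronic energy, -23.1 kcal/mol in free energy; the correction is +18.7 kcal/mol. Two molecules end as one, so free motion has turned into vibration: the entropy term alone comes to +14.8 kcal/mol; the rest of the correction, +3.9 kcal/mol, is zero-point energy and thermal enthalpy. Over all 22,021 computed steps in which two molecules become one, whatever their class, none larger than 28 non-hydrogen atoms, +18.1 kcal/mol is the median correction, and from +16.1 kcal/mol to +19.7 kcal/mol lie four in five; where no class is known, add 18.1 kcal/mol to the electronic reaction energy and keep a margin of 2.0 kcal/mol. The margin is too narrow for some kinds of joining, though, whose correction is only about 15 kcal/mol. Set apart as this class, 238 counted steps show a median correction of +18.7 kcal/mol, with +17.7 kcal/mol to +19.7 kcal/mol for four in five; this step lies inside that range. To estimate the reaction energy in free energy of a further step of this class, add 18.7 kcal/mol to its electronic reaction energy and allow 1.0 kcal/mol, that range's farthest reach from its median; neither margin says how accurate a reaction energy is at this level: each measures the spread of the correction. Worked on this step, the rule by the count of molecules gives -23.7 kcal/mol; computed: -23.1 kcal/mol; 0.6 kcal/mol apart, inside the count's margin of 2.0 kcal/mol. With the class's median, -41.8 kcal/mol plus 18.7 kcal/mol, the estimate for this step, -23.1 kcal/mol, meets the computed value to the tenth; of the two the class's rule lands nearer.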